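In the step `CC[N@H+:8]([O-:4])[CH2:6]N>>CC[NH:8][O:4][CH2:6]N`, C6-O4 has to be made and C6-N8 has to be broken: what do the structures show at these atoms, and how far is the barrier of the step corrected?

The bonds that change in this step: a carbon-oxygen bond forms and a carbon-nitrogen bond breaks; the members of its class, steps that start from one molecule, drawn from a public data set and recomputed here, share this pattern.

For the class it counts which bonds change and which of them share an atom, nothing else in the molecule; no member has more than 10 non-hydrogen atoms.

The reactant is a single open-chain molecule of six non-hydrogen atoms, with N8 at its centre. N8 carries four bonds, to an ethyl group, a hydrogen, O4 and C6, and it bears a positive formal charge; its configuration is specified in the drawing. O4 is a terminal oxygen, bonded to N8 alone, and it bears a negative formal charge. C6 is a methylene carbon that also carries an amino group. C6 and O4 are both bonded to N8, so the path between them in the reactant runs over two bonds. The bond to be broken, C6-N8, is thus one of the four bonds at the positively charged nitrogen. In the product the new bond is C6-O4: C6 bears O4 in place of N8, O4 now bears two bonds, N8 bears three, and both atoms are neutral.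

In this class one molecule passes through the saddle point; its barriers here are measured from the minimum at the reactant end of the path, at B3LYP-D3(BJ)/def2-SVP, gas phase, on that level's own geometries and harmonic frequencies.

A barrier with zero-point energy is the electronic barrier plus the change in the energy that vibrations retain at absolute zero.

This step has an electronic barrier of 50.4 kcal/mol; with zero-point energy it stands at 47.7 kcal/mol: a correction of -2.7 kcal/mol.

137 steps of the class are counted: their median correction is -2.1 kcal/mol, and four of five run from -2.7 kcal/mol to -0.9 kcal/mol; this step's correction lies at the lower end of that range.

Taking 2.1 kcal/mol off the electronic barrier of each of these steps gave the one with zero-point energy to within 1.2 kcal/mol in at least four cases in five: the margin to keep.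

Here: 50.4 kcal/mol less 2.1 kcal/mol leaves 48.3 kcal/mol, against 47.7 kcal/mol computed: 0.6 kcal/mol apart, inside the margin.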